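The bonds to be made in `C/[N:3]=[N+:5](\C)[N-:9]c1cccc(Cl)c1.C[C:8]#[CH:2]>>C[N:3]1[N:5](C)[N:9](c2cccc(Cl)c2)[CH:2]=[C:8]1C` are N3-C8 and N9-C2, and no bond breaks outright. Take `C/[N:3]=[N+:5](\C)[N-:9]c1cccc(Cl)c1` to begin with. It is a chain of three nitrogens. N3 carries a methyl group and is double-bonded to N5. N5 carries the second methyl group and the formal plus charge. N9 carries the formal minus charge and a phenyl ring with chlorine at the meta position. The other component is propyne, `[CH:2]#[C:8]C`: C8 carries the methyl group, C2 carries the one hydrogen, and the two are joined by a triple bond. The ends of the chain, N3 and N9, are the atoms that pick up the new bonds, while N5 in the middle gets none. The alkyne has two different ends, so two orientations can be drawn. The one drawn here joins the methyl-bearing C8 to N3 and the hydrogen-bearing C2 to N9.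

The product `C[C:8]1=[CH:2][N:9](c2cccc(Cl)c2)[N:5](C)[N:3]1C` is a five-membered ring of N3, N5, N9, C2 and C8, with three nitrogens in a row and one carbon-carbon double bond. The chlorophenyl group stands on N9, the ring neighbour of C2, and the methyl-bearing N3 is the ring neighbour of the methyl-bearing C8. The formal charges on N5 and N9 are gone as drawn, and all three nitrogens are neutral. With curved arrows, the lone pair on N9 goes into N9-C2, one pair of C8-C2 goes into N3-C8, and the pair of the double bond N3-N5 moves onto N5, which cancels its plus charge. Both new bonds are made in the same step, and at the transition state the reacting atoms form a ring of five atoms. The practical question is what it costs to reach that transition state.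

Energies are electronic, at B3LYP-D3(BJ)/def2-SVP; the barrier is counted from the complex of the two partners; each number in a solvent rests on single points at the gas-phase geometries and is set against the gas phase; 0.5 kcal/mol or less counts as about the same. The calculation finds a barrier of 21.5 kcal/mol in the gas phase for this step. The conductor-like model raises the barrier by 1.3 kcal/mol in acetonitrile and raises it by 0.7 kcal/mol in toluene. SMD raises the barrier by 1.2 kcal/mol in acetonitrile and raises it by 0.3 kcal/mol in toluene: the second counts as about the same as in the gas phase. The conductor-like model and SMD lie within 0.5 kcal/mol of each other in the barrier, for each solvent. By charge is meant the IAO charge. The labelled atoms are the nitrogens N3, N5 and N9 of the chain and the alkyne carbons C8 and C2: N3-C8 and N9-C2 form at them, N3-N5 drops to a single bond and C8-C2 drops to a double bond. The labelled atoms bear 0.27 e less charge, whatever its sign, at the transition state than at the reactant end of the path. In every 100 steps computed alike whose labelled atoms bear over 0.10 e less charge, signs aside, at the transition state, acetonitrile in the conductor-like model lowers the barrier in 31, raises it in 34 and leaves it about the same in 35: this step belongs to the 34 with the higher barrier; in SMD acetonitrile raises this step's barrier.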